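`[CoH:5]<-1(<-[CH:3](=[CH2:1]1)CNCCCCN)(<-[C-]#[O+])(<-[C-]#[O+])<-[P:2](c1ccccc1)(c1ccccc1)c1ccccc1`

A: On Co5 sit H5, the alkene C1-C3 and further ligands: `[CoH:5]<-1(<-[CH:3](=[CH2:1]1)CNCCCCN)(<-[C-]#[O+])(<-[C-]#[O+])<-[P:2](c1ccccc1)(c1ccccc1)c1ccccc1>>[Co:5](<-[C-]#[O+])(<-[C-]#[O+])([CH2:1][CH2:3]CNCCCCN)<-[P:2](c1ccccc1)(c1ccccc1)c1ccccc1`

B: The ligands on Co5 at the start include triphenylphosphine and two carbon monoxide ligands. The alkene carries a chain at C3, and that chain ends in a primary amine.

A: Which atoms move?

B: C3-H5 forms, and Co5-H5 and Co5-C3 pass into an agostic contact. In the end drawing C1 is bonded to Co5, and the amine chain stays untouched.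

A: What kind of step do we have here?

B: In kind, the step is an insertion of an alkene into a cobalt-hydrogen bond that gives the linear alkyl.

A: The drawing leaves the layout open. How does the alkene lie at the start?

B: At the start the alkene is already lined up with the bond from Co5 to H5.

A: Where does the phosphine stand during the step?

B: On Co5, P2 starts beside H5, and at the end it still stands beside H5.

A: The source of energies and geometries is the neural network potential OrbMol v2; OrbMol v2 was fitted to ωB97M-V/def2-TZVPD, and a small network trained at this level on like steps corrected geometries and energies alike.

B: Then take the shape at the three points, starting with the new contact. C3-H5 is 1.62 Å at the transition state and 1.18 Å in the product form.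

A: How do the contacts to the metal respond?

B: At the saddle point Co5-H5 stands at 1.50 Å; it is 1.48 Å in the reactant form and 1.72 Å in the product form. At the transition state Co5-C3 stands at 2.13 Å; it is 2.20 Å in the reactant form and 2.20 Å in the product form.

A: What happens along the alkene carbons?

B: C3-C1 stands at 1.40 Å at the transition state, against 1.37 Å in the reactant form and 1.49 Å in the product form. Co5-C1 runs from 2.07 Å at the saddle to 1.96 Å in the product form.

A: And at the phosphorus, and around the moving hydrogen?

B: At the transition state Co5-P2 comes to 2.20 Å; it is 2.16 Å in the reactant form and 2.22 Å in the product form. At the saddle point the angle C1-Co5-H5 comes to 88°.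

A: Does the end form hold anything beyond its drawn bonds?

B: At the end H5 and C3 are held by Co5 in an agostic contact, which the drawing leaves out.

A: What about the energies?

B: The scale is gas-phase electronic energy, from the starting form. Going forward, the reactant form meets a 1.5 kcal/mol barrier.

A: The barrier rests on one starting conformer.

B: The second minimum sits 6.0 kcal/mol below the first.

A: How firm is that picture?

B: One barrier of the step, forward or back, is near the method's error. Zero-point energy is not part of the electronic energies, and a hydrogen moves in this step.

A: What stays outside the calculation?

B: Forms with the ligands rearranged were not computed. No other reactive group of the molecule was examined.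

A: This is a single step of the cycle, from a complex treated as formed.

B: All three points were calculated with paired spins, as a singlet. The calculation did not choose which carbon ends on cobalt; the drawing set it.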